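Let us begin with what the forecaster could see: the structures, the bonds that change, the level, the medium and what was asked. It could see no number from the calculation. Here is the step as we draw it: `CO[C:7](=[CH2:1])/[CH:4]=[CH:2]/CCC/[CH:8]=[CH:3]/C(F)(F)F>>CO[C:7]1=[CH:4][C@@H:2]2CCC[C@H:8]2[C@H:3](C(F)(F)F)[CH2:1]1`. The step drawn here, read from left to right, is an intramolecular Diels-Alder reaction.

We read along the chain from the left. C1 is the methylene end, double-bonded to C7, and C7 carries the methoxy group. C7 is joined to C4, C4 is double-bonded to C2, and a chain of three methylene groups links C2 to C8. C8 is double-bonded to C3, and C3 carries the trifluoromethyl group. Two bonds form, C1-C3 and C2-C8. As drawn, C7-C4 rises to a double bond, while C1-C7, C4-C2 and C3-C8 each drop to a single bond. The product has a six-membered ring fused to a five-membered ring.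

The forecaster reasoned that the methoxy group would push density onto C1. It thought that the trifluoromethyl group would withdraw density from the C3-C8 double bond. The forecaster argued that these electronic effects alone would favour an early contact at C1-C3, but it reasoned that the short chain would pull C2 and C8 together first. The forecaster concluded that C2-C8 would be the shorter forming bond at the saddle point and that C1-C3 would stay noticeably longer. For the barrier, the forecaster judged that the tether and the pairing of the two substituents would lower the cost, while it thought that the trans fusion and the trifluoromethyl group beside C1-C3 would add to it. The forecaster expected a transition state central in bond formation.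

Now we turn to the calculation, and we start with the height of the climb. Unless something else is named, an energy here is a free energy (harmonic, 1 atm) at M06-2X/def2-TZVP on geometries from B3LYP-D3(BJ)/def2-SVP in the gas phase, and a barrier is counted from the minimum at the reactant end of the path. On the geometries optimised at B3LYP-D3(BJ)/def2-SVP, the saddle point's and those of the minima on both sides, the barrier in free energy (harmonic, 1 atm) above the minimum at the reactant end of the path in the gas phase comes to 24.1 kcal/mol at B3LYP-D3(BJ)/def2-SVP, 27.9 kcal/mol at B3LYP/6-31G(d), 21.3 kcal/mol at PBE0-D3(BJ)/def2-SVP, 29.5 kcal/mol at ωB97M-V/def2-TZVP and 28.6 kcal/mol at M06-2X/def2-TZVP. The blind forecast of 24.0 kcal/mol for the barrier in free energy (harmonic, 1 atm) above the minimum at the reactant end of the path at M06-2X/def2-TZVP//B3LYP-D3(BJ)/def2-SVP in the gas phase was 4.6 kcal/mol too low.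

Next comes the medium. Going from the gas phase to a conductor-like polarizable continuum model of toluene at B3LYP-D3(BJ)/def2-SVP, in electronic energy, moves the barrier, counted from the reactant at its lowest located minimum, by 0.3 kcal/mol, which counts as about the same. Going from the gas phase to a conductor-like polarizable continuum model of acetonitrile at B3LYP-D3(BJ)/def2-SVP, in electronic energy, moves the barrier, counted from the reactant at its lowest located minimum, by 0.4 kcal/mol, which counts as about the same. Across the whole step the calculation has a -24.3 kcal/mol reaction energy in free energy (harmonic, 1 atm) between the minima at the two ends of the path at M06-2X/def2-TZVP//B3LYP-D3(BJ)/def2-SVP in the gas phase.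

What does the saddle point look like? The optimised structure has a single imaginary frequency of 451i cm-1. At the methylene end of the chain, we find a C1-C3 distance of 2.26 Å at the transition state. The forecast of 2.55 Å for C1-C3 was 0.29 Å too long. At the tethered end, the structure has a C2-C8 distance of 2.18 Å. The forecast of 2.20 Å for C2-C8 was 0.02 Å too long, which counts as a hit. C1-C3 at the transition state, 2.26 Å, is longer than C2-C8, 2.18 Å. For scale, we can write up a C1-C3 distance of 1.56 Å at the product end of the path and a C2-C8 distance of 1.54 Å.

How far along is the reaction at the saddle point? Bond orders are Wiberg bond orders in the IAO basis and charges are IAO charges, at B3LYP-D3(BJ)/def2-SVP. Along the path C1-C3 and C2-C8 change together, and along the path the bonds change in one stage. On the board we now write a C1-C3 bond order of 0.36 at the transition state and a C2-C8 bond order of 0.37. Among the old bonds of the chain stand a C7-C4 bond order of 1.31, a C1-C7 bond order of 1.42 and a C4-C2 bond order of 1.48. The alkene bearing the trifluoromethyl group has a C3-C8 bond order of 1.45. On average the two forming bonds stand at 37% of their change in bond order. The blind forecast that the transition state would be central does not hold: the saddle point is early.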